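`COC(=O)[CH:4]=[N+:6]=[N-:2].C[C:9]#[C:1]CO`

The question: what does a methoxycarbonyl group in place of a hydrogen on C4 do to the barrier and the transition state of a diazo compound adding across an alkyne?

In the methoxycarbonyl member, `COC(=O)[CH:4]=[N+:6]=[N-:2]`, the ester group sits on C4, and in the hydrogen member, `[CH2:4]=[N+:6]=[N-:2]`, C4 carries two hydrogens. The partner in both is `C[C:9]#[C:1]CO`, with a methyl group on C9 and a hydroxymethyl group on C1. The reaction as drawn for the methoxycarbonyl member is `COC(=O)[CH:4]=[N+:6]=[N-:2].C[C:9]#[C:1]CO>>COC(=O)[C@@H:4]1[N:6]=[N:2][C:1](CO)=[C:9]1C`. C4 and N2 are the two ends of the diazo unit, with N6 between them. Two bonds form, C4-C9 and N2-C1, and the atoms C4, N6, N2, C1 and C9 make up the new ring. C4-N6 drops to a single bond and C9-C1 drops to a double bond. The varied group therefore sits directly on an atom that gains a bond.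

The forecaster judged the alkyne to be close to a plain dialkyl alkyne. It reasoned that the main interaction would be between the filled orbital of the dipole and the empty orbital of the alkyne. The forecaster argued that the ester group would pull electron density out of the dipole and lower its filled orbital. It judged that the lowering of the dipole's empty orbital would do little to make up for this with such a partner. The forecaster expected the methoxycarbonyl member to face the higher barrier and the hydrogen member the lower one, with a clear gap between them.

What follows is electronic energy at ωB97M-V/def2-TZVP on geometries from B3LYP-D3(BJ)/def2-SVP in the gas phase, with each barrier counted from the separated molecules, wherever nothing else is named. As to the direction, the blind forecast that the hydrogen member would have the lower barrier holds: the barrier in electronic energy above the separated molecules at ωB97M-V/def2-TZVP//B3LYP-D3(BJ)/def2-SVP in the gas phase for the methoxycarbonyl member, 20.1 kcal/mol, is higher than that for the hydrogen member, 17.8 kcal/mol. The blind forecast of 4.0 kcal/mol for the gap by which the hydrogen member would lie below the other, both barriers taken in electronic energy above the separated molecules at ωB97M-V/def2-TZVP//B3LYP-D3(BJ)/def2-SVP in the gas phase, came out 1.7 kcal/mol too large, which counts as a hit.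

With the ester group on C4, the barrier in electronic energy above the separated molecules at ωB97M-V/def2-TZVP//B3LYP-D3(BJ)/def2-SVP in the gas phase of the methoxycarbonyl member lies 2.3 kcal/mol above that of the hydrogen member. The barrier in electronic energy above the separated molecules at B3LYP-D3(BJ)/def2-SVP in the gas phase for the hydrogen member, 13.6 kcal/mol, is lower than that for the methoxycarbonyl member, 15.1 kcal/mol.

Turning to the transition states, by bond order is meant the Wiberg bond order in the IAO basis, by charge the IAO charge, at B3LYP-D3(BJ)/def2-SVP. The group stands on C4. The bond to ask about next is C4-C9. In the optimised structures, C4-C9 at the transition state of the hydrogen member, 2.21 Å, is shorter than that bond at the transition state of the methoxycarbonyl member, 2.26 Å. The other new bond joins N2 to C1, at the opposite end of the dipole. Here N2-C1 at the transition state of the hydrogen member, 2.41 Å, is longer than that bond at the transition state of the methoxycarbonyl member, 2.24 Å. As for the position along the path, the transition state is early in both members.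

The charges come next, beginning at the carbon that bears the varied group: the charge on C4 at the transition state of the hydrogen member, -0.28 e, is more negative than that at the transition state of the methoxycarbonyl member, -0.18 e. At the other end of the dipole, the charge on N2 at the transition state of the hydrogen member, -0.12 e, is more negative than that at the transition state of the methoxycarbonyl member, -0.08 e. On the alkyne side, the two members are about the same in the charge on C9 and the charge on C1, all at the transition state.

The drawn products are `COC(=O)[C@@H]1N=NC(CO)=C1C` for the methoxycarbonyl member and `CC1=C(CO)N=NC1` for the hydrogen member. Between the starting molecules and these rings, the reaction energy in electronic energy between the separate, relaxed molecules of the two sides at ωB97M-V/def2-TZVP//B3LYP-D3(BJ)/def2-SVP in the gas phase for the methoxycarbonyl member, -49.5 kcal/mol, is higher than that for the hydrogen member, -57.4 kcal/mol.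

Does the N2-C1 distance at the transition state go along with the barrier in this pair?

In this pair the lower barrier in electronic energy above the separated molecules at ωB97M-V/def2-TZVP//B3LYP-D3(BJ)/def2-SVP in the gas phase goes with the longer N2-C1 distance at the transition state.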